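In `CC[N:5]=[N+:2]=[N-:4].C[C:8](C1CC1)=[CH2:7]>>CC[N:5]1[N:2]=[N:4][CH2:7][C@:8]1(C)C1CC1`, an ethyl group sits on N5, the azide nitrogen that ends up bonded to C8. N2 is the central nitrogen of the azide and N4 is its free end. On the alkene, C8 bears a methyl group and a cyclopropyl ring, and C7 is a bare methylene end, so the substituted carbon meets the substituted nitrogen.

What has to change? Two bonds form, N5-C8 and N4-C7. C8-C7 drops to a single bond, and N5-N2 drops to a single bond. The step drawn here, read from left to right, is a 1,3-dipolar cycloaddition of an azide to an alkene.

Where do the structures come from? The saddle point and the minima on both sides were optimised at B3LYP-D3(BJ)/def2-SVP, and at the saddle point the reacting atoms form a ring of five atoms. Every other level in this account is a single point on those geometries. How high is the barrier at the level of the optimisation, and what number does each other level give for it?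

For the energies, what follows is electronic energy at B3LYP-D3(BJ)/def2-SVP in the gas phase, with each barrier counted from the separated molecules, wherever nothing else is named. The climb from the two molecules comes to a 13.7 kcal/mol barrier in electronic energy above the separated molecules at B3LYP-D3(BJ)/def2-SVP in the gas phase. For the whole step, the calculation has a -27.3 kcal/mol reaction energy in electronic energy between the separate, relaxed molecules of the two sides at B3LYP-D3(BJ)/def2-SVP in the gas phase.

What comes of exchanging the basis set alone? The same functional with the other basis set yields a 12.8 kcal/mol barrier in electronic energy above the separated molecules at B3LYP-D3(BJ)/6-31G(d)//B3LYP-D3(BJ)/def2-SVP in the gas phase. The whole step then comes to a -28.3 kcal/mol reaction energy in electronic energy between the separate, relaxed molecules of the two sides at B3LYP-D3(BJ)/6-31G(d)//B3LYP-D3(BJ)/def2-SVP in the gas phase. In electronic energy in the gas phase, the change from B3LYP-D3(BJ)/def2-SVP to B3LYP-D3(BJ)/6-31G(d)//B3LYP-D3(BJ)/def2-SVP moves the barrier, counted from the separated molecules, by 0.9 kcal/mol: the two values count as about the same.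

And with the basis set kept and the functional exchanged? On the same geometries the calculation now yields a 13.8 kcal/mol barrier in electronic energy above the separated molecules at PBE0-D3(BJ)/def2-SVP//B3LYP-D3(BJ)/def2-SVP in the gas phase. For the whole step it has a -35.0 kcal/mol reaction energy in electronic energy between the separate, relaxed molecules of the two sides at PBE0-D3(BJ)/def2-SVP//B3LYP-D3(BJ)/def2-SVP in the gas phase. In electronic energy in the gas phase, the change from B3LYP-D3(BJ)/def2-SVP to PBE0-D3(BJ)/def2-SVP//B3LYP-D3(BJ)/def2-SVP moves the barrier, counted from the separated molecules, by 0.1 kcal/mol: the two values count as about the same.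

One level remains, and it differs from that of the optimisation in both functional and basis set. What does it give? On those geometries the calculation comes to a 22.0 kcal/mol barrier in electronic energy above the separated molecules at ωB97X-D/def2-TZVP//B3LYP-D3(BJ)/def2-SVP in the gas phase. The whole step stands at a -27.8 kcal/mol reaction energy in electronic energy between the separate, relaxed molecules of the two sides at ωB97X-D/def2-TZVP//B3LYP-D3(BJ)/def2-SVP in the gas phase. In electronic energy in the gas phase, the change from B3LYP-D3(BJ)/def2-SVP to ωB97X-D/def2-TZVP//B3LYP-D3(BJ)/def2-SVP raises the barrier, counted from the separated molecules, by 8.3 kcal/mol.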